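Start with what is drawn. The reactant `Cc1n[nH][n:8][cH:7]1` is a five-membered ring made of two carbons and three nitrogens. C7 is a ring carbon that carries the hydrogen H7. Its ring neighbour on one side is the nitrogen N8, which bears no hydrogen, and on the other side the ring carbon that holds the methyl group. Next to N8 sits the nitrogen that already has a hydrogen of its own. In the product `CC1=[C+:7][NH:8]N[N-]1` the former H7 stands on N8, C7 is drawn with a positive charge, and the nitrogen beside the methyl-bearing carbon is drawn with a negative charge. Two bonds change: C7-H7 breaks and N8-H7 forms. The three atoms C7, N8 and H7 make up a ring of three atoms at the transition state.

What would one expect from these drawings alone? The forecaster reasoned that a hydrogen hopping across one ring bond would have to pass a tight three-centre arrangement. It reasoned that the ring would give up its stabilization and that a charge-separated, carbene-like product would be costly, so the barrier should be large. The forecaster judged that the product would lie well above the reactant, so the transition state should look like the product. The forecaster thought that H7 would have to lift off C7 before it could find useful overlap with N8, so the bond to carbon was expected to change before the bond to nitrogen. The forecaster pictured no intermediate and expected a single event through one transition state.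

Now walk the path from the reactant end. Two conventions are needed for that. On energies, barriers are counted from the minimum at the reactant end of the path; unless something else is named they are given in electronic energy, in the gas phase, at B3LYP-D3(BJ)/def2-SVP. On bonding, by bond order is meant the Wiberg bond order in the IAO basis, by charge the IAO charge.

The place to look is H7 and its two distances, one to the carbon it leaves and one to the nitrogen it goes to. Near the start of the stretch the calculation gives this situation: 3% into the stretch of the path in which the bonds change, the electronic energy at B3LYP-D3(BJ)/def2-SVP in the gas phase stands at 50.5 kcal/mol above the minimum at the reactant end of the path; N8-H7 is 1.61 Å long (bond order 0.05), C7-H7 is 1.14 Å long (0.88).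

Next comes the top of the path, and the question of how high it is. For the hydrogen shift the calculation gives a barrier of 86.0 kcal/mol in electronic energy above the minimum at the reactant end of the path at B3LYP-D3(BJ)/def2-SVP in the gas phase. With the second functional on the same geometry it gives a barrier of 84.0 kcal/mol in electronic energy above the minimum at the reactant end of the path at ωB97M-V/def2-TZVP//B3LYP-D3(BJ)/def2-SVP in the gas phase. On the height, the blind forecast of 70.0 kcal/mol for the barrier in electronic energy above the minimum at the reactant end of the path at B3LYP-D3(BJ)/def2-SVP in the gas phase came out 16.0 kcal/mol too low.

Where along the stretch does that top lie? According to the calculation, the transition state comes at 56% of the stretch of the path in which the bonds change. On the position, the blind forecast that the transition state would be late holds: judged by how far the bond changes have come, the transition state is late.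

Which of the two bonds moves ahead of the other? On the sequence, the forecast that C7-H7 would change before N8-H7 along the path stays open: the calculation does not settle it.

Beyond the top, look again at the same two distances around H7, now close to the product end, where 95% into the stretch of the path in which the bonds change, the electronic energy at B3LYP-D3(BJ)/def2-SVP in the gas phase stands at 73.5 kcal/mol above the minimum at the reactant end of the path; N8-H7 is 1.04 Å long (bond order 0.82), C7-H7 is 1.73 Å long (0.06).

Is there any resting place on the way? On the shape of the path, the blind forecast that the path would run in one stage holds: the path runs in one stage.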